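`CCC[C:8](/[CH:4]=[CH:2]\[CH3:6])=[O:5]`

The question is which bonds change in this step, and what its barrier comes to. The carbonyl carbon C8 bears a propyl group and the oxygen O5, and its other neighbour is C4, which carries one hydrogen and is double-bonded to C2; C2 carries one hydrogen and the methyl carbon C6, whose hydrogens include H6. The reaction as drawn is `CCC[C:8](/[CH:4]=[CH:2]\[CH3:6])=[O:5]>>CCC/[C:8](=[CH:4]/[CH:2]=[CH2:6])[OH:5]`. As drawn, from left to right, this step is a [1,5] sigmatropic shift of hydrogen from a methyl group, cis to the carbonyl group, to the oxygen of an enone or enal, giving a dienol. The H6-C6 bond breaks and the H6-O5 bond forms. C6-C2 rises to a double bond, C2-C4 drops to a single bond, C4-C8 rises to a double bond and C8-O5 drops to a single bond. New in the product are the hydroxyl group on C8, with O5 bearing the former H6, and the terminal methylene carbon C6, which now bears two hydrogens. Gas phase, electronic energies, barriers from the reactant at its lowest located minimum; the geometries come from B3LYP-D3(BJ)/def2-SVP. This step's barrier is 29.1 kcal/mol at B3LYP-D3(BJ)/def2-SVP and 30.0 kcal/mol at B3LYP-D3(BJ)/def2-TZVP: it moves by +0.9 kcal/mol. In its class 225 steps are computed alike, median move +1.1 kcal/mol; eight of ten of those steps lie between +0.7 kcal/mol and +1.7 kcal/mol: this step lies inside that span. On a next step computed alike the B3LYP-D3(BJ)/def2-SVP barrier and the class's median together estimate the barrier that B3LYP-D3(BJ)/def2-TZVP would give, allowance 0.6 kcal/mol: for eight of ten or more of the counted steps the allowance was enough. The bare distance between this step's two barriers is 0.9 kcal/mol; with the median added the sum reads 30.2 kcal/mol and misses by 0.2 kcal/mol: within the allowance. The 225 steps counted include this step.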